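The forecaster pictured a ring of atoms passing a hydrogen round while a carbon changes partners. I follow that thought before I look at anything else.

I start with what is drawn. The reactant is `CC(=O)CCNO`, with labels `C[C:3](C[CH2:8][NH:6][OH:2])=[O:9]`. A ketone sits at one end of the chain, and the nitrogen with its hydroxyl group sits at the other. The products are `C[C:3]1([OH:9])C[CH2:8]1` and `[NH:6]=[O:2]`. I go through the bonds one by one. C8-C3 forms. O9-H2 forms. C8-N6 breaks. O2-H2 breaks. The alcohol product has a ring of three carbon atoms.

Now the forecaster's reasoning. The forecaster reasoned that a firm carbon-nitrogen single bond has to be given up. It reasoned that the carbonyl pi bond is sacrificed as well. The forecaster thought that the small ring adds a cost of its own. In the forecaster's view the return is poor, and it thought the new nitrogen-oxygen double bond a weak one. The forecaster argued that nothing makes the hydrogen on O2 easy to hand over. The forecaster concluded that the barrier should be that of an uncatalysed thermal group transfer which also has to close a small ring. The forecaster inferred that the saddle point should lie toward the product side. It expected C8-C3 to be clearly forming but still short of a full bond. It expected H2 to sit closer to O9 than to O2.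

Then I turn to the calculation, geometry before energy. I take the carbon-carbon contact. The optimised saddle point has C8-C3 measuring 2.08 Å at the transition state. The forecast of 2.05 Å for C8-C3 is 0.03 Å shorter than the calculated value and counts as a hit. For scale, the finished ring has C8-C3 measuring 1.50 Å at the product end of the path.

Next the hydrogen. I find O9-H2 measuring 1.01 Å at the transition state. On that distance, the forecast of 1.15 Å for O9-H2 is 0.14 Å longer than the calculated value and counts as a hit. The two bonds on the other side of the ledger come out as C8-N6 measuring 2.41 Å and O2-H2 measuring 1.70 Å.

How does the saddle point move? It carries a single imaginary frequency of 354i cm-1. In that motion, of the stretching of the four forming and breaking bonds in the imaginary mode, C8-N6 makes up 47%. By the same count, of the stretching of the four forming and breaking bonds in the imaginary mode, O9-H2 makes up 2%.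

How far has each bond come? I need a convention: the bond orders are of Wiberg's kind, in the IAO basis and the charges are IAO charges, at B3LYP-D3(BJ)/def2-SVP. For the hydrogen transfer, O2-H2 stands at 87% of its change in bond order at the transition state, and O9-H2 stands at 85% of its change in bond order. For the carbon, C8-N6 stands at 70% of its change in bond order, and C8-C3 stands at 42% of its change in bond order. I commit to the sequence as computed: along the path C8-N6 changes before C8-C3. I note too that the path has a single stage. One figure covers the four bonds: on average the four forming and breaking bonds stand at 71% of their change in bond order at the transition state. As to where the saddle point lies, the blind forecast that the transition state would be late holds: this is a late transition state.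

Only the energy remains. I fix the terms once: energies are given in electronic energy at M06-2X/def2-TZVP//B3LYP-D3(BJ)/def2-SVP in the gas phase, unless something else is named, and a barrier is counted from the minimum at the reactant end of the path. The two ends of the path are separated by a 44.5 kcal/mol reaction energy in electronic energy between the minima at the two ends of the path at M06-2X/def2-TZVP//B3LYP-D3(BJ)/def2-SVP in the gas phase. I check another functional, which gives a barrier of 88.2 kcal/mol in electronic energy above the minimum at the reactant end of the path at ωB97M-V/def2-TZVP//B3LYP-D3(BJ)/def2-SVP in the gas phase. The climb I am after comes out as a barrier of 89.2 kcal/mol in electronic energy above the minimum at the reactant end of the path at M06-2X/def2-TZVP//B3LYP-D3(BJ)/def2-SVP in the gas phase. The blind forecast of 44.0 kcal/mol for the barrier in electronic energy above the minimum at the reactant end of the path at M06-2X/def2-TZVP//B3LYP-D3(BJ)/def2-SVP in the gas phase lies 45.2 kcal/mol under the calculated value.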